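Two carbon-carbon bonds have to be made in `Cl/[C:9]([CH:1]=[CH2:5])=[CH:8]\CCC/[CH:6]=[CH:2]/Cl>>Cl[C:9]1=[CH:1][CH2:5][C@H:2](Cl)[C@H:6]2CCC[C@H:8]12`: C5-C2 and C8-C6. No bond between two atoms is drawn as lost outright. C5-C1 drops to a single bond, C9-C8 drops to a single bond and C2-C6 drops to a single bond, while C1-C9 rises to a double bond. The step drawn here, read from left to right, is an intramolecular Diels-Alder reaction.

The reactant is an open chain. Its carbons C5, C1, C9 and C8 carry two double bonds, C5-C1 and C9-C8, joined through C1-C9, and C9 bears a chlorine atom. C5 is a methylene end. The third double bond, C2-C6, lies at the other end of the chain, and C2 bears the second chlorine atom. Three methylene groups link C8 to C6. The drawn product has a six-membered ring fused to a five-membered ring. The five-membered ring holds the three methylene groups. C5 ends as a methylene group between C1 and C2. C9 keeps its chlorine atom on the new double bond C1-C9, and C2 keeps its chlorine atom on a saturated carbon. C2, C6 and C8 are drawn as stereocentres.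

What follows is electronic energy at B3LYP-D3(BJ)/def2-SVP in the gas phase, with each barrier counted from the minimum at the reactant end of the path, wherever nothing else is named. Bond orders are Wiberg bond orders in the IAO basis. Where does the transition state lie? The transition state is reached at 44% of the stretch of the path in which the bonds change. For the atom pairs C5, C2 and C8, C6, the calculation finds that the point at 44% of the stretch of the path in which the bonds change has an electronic energy at B3LYP-D3(BJ)/def2-SVP in the gas phase of 25.2 kcal/mol above the minimum at the reactant end of the path, with 2.29 Å for C5-C2 (bond order 0.35), 2.20 Å for C8-C6 (0.35). How high is the barrier? The climb comes out as a 25.2 kcal/mol barrier in electronic energy above the minimum at the reactant end of the path at B3LYP-D3(BJ)/def2-SVP in the gas phase. Beside it stands a 28.8 kcal/mol barrier in electronic energy above the minimum at the reactant end of the path at ωB97M-V/def2-TZVP//B3LYP-D3(BJ)/def2-SVP in the gas phase. How far along is the transition state, judged by its bonds? Early or late is judged here by the bond orders: on average the two forming bonds have come 35% of their way at the transition state (early under 40%, late over 60%), which makes it early; the place on the way, in per cent of the stretch, is a second measure.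

Do C8-C6 and C5-C2 change together or one after the other? Along the path C8-C6 and C5-C2 change together. C8-C6 reaches half of its change at 53% of the stretch of the path in which the bonds change, and C5-C2 reaches half of its change at 54% of that stretch. The path runs in one stage. At the saddle point the ring fusion at C8-C6 is trans.

For C5-C2 and C8-C6 again, the point at 99% of the stretch of the path in which the bonds change has an electronic energy at B3LYP-D3(BJ)/def2-SVP in the gas phase of 17.2 kcal/mol below the minimum at the reactant end of the path, with 1.68 Å for C5-C2 (bond order 0.94), 1.67 Å for C8-C6 (0.91). At 99% of that stretch the path is not yet at its end: the energy there lies 18.6 kcal/mol above the minimum at the product end of the path. The calculation gives a reaction energy that comes to -35.8 kcal/mol in electronic energy between the minima at the two ends of the path at B3LYP-D3(BJ)/def2-SVP in the gas phase.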